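Both reactions start from a three-membered ring of one carbon and two nitrogens, and both lose the same small molecule. The methoxycarbonyloxy member is drawn as `COC(=O)OC[C@@:2]1([Cl:6])[N:5]=[N:8]1>>COC(=O)OC[C:2][Cl:6].[N:5]#[N:8]`. C2 carries Cl6 and a methylene carbon, N5 and N8 are joined to each other, and each of them is joined to C2. C2-N5 and C2-N8 break, and N5 and N8 leave as `N#N`. C2 stays bonded to Cl6 and to the methylene carbon, as in `COC(=O)OC[C]Cl`.

The ethoxycarbonyl member, `CCOC(=O)C[C:2]1([Cl:6])[N:5]=[N:8]1`, has the same ring, the same chlorine and the same methylene carbon. The one change is the group on that methylene carbon: methoxycarbonyloxy, bonded through oxygen, in one member, and ethoxycarbonyl, bonded through carbon, in the other. The group stands one atom away from C2, outside the ring, on no atom that gains or loses a bond. What does this change do to the barrier? What differs at the transition state, at C2 and at each nitrogen? Where does each reaction end?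

What follows is electronic energy at ωB97M-V/def2-TZVP on geometries from B3LYP-D3(BJ)/def2-SVP in the gas phase wherever nothing else is named, with each barrier counted from the reactant at its lowest located minimum. Setting the two members side by side, going from the methoxycarbonyloxy member to the ethoxycarbonyl member raises the barrier in electronic energy above the reactant at its lowest located minimum at ωB97M-V/def2-TZVP//B3LYP-D3(BJ)/def2-SVP in the gas phase by 3.4 kcal/mol, from 32.0 kcal/mol to 35.4 kcal/mol. For a second pair of barriers in the calculation, the barrier in electronic energy above the reactant at its lowest located minimum at B3LYP-D3(BJ)/def2-SVP in the gas phase for the ethoxycarbonyl member, 34.4 kcal/mol, is higher than that for the methoxycarbonyloxy member, 32.0 kcal/mol.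

Now the transition states themselves. Charges are IAO charges and bond orders are Wiberg bond orders in the IAO basis, at B3LYP-D3(BJ)/def2-SVP. The two bonds to ask about are C2-N5 and C2-N8, and then the charge on C2 between them. The two members are about the same in the mean share of their change in bond order that the two breaking bonds have made, the charge on C2 and the synchronicity, all at the transition state. Along the path, the transition state is central in both members. Then comes the end of the step, and the reaction energy in electronic energy between the separate, relaxed molecules of the two sides at ωB97M-V/def2-TZVP//B3LYP-D3(BJ)/def2-SVP in the gas phase for the ethoxycarbonyl member, 8.7 kcal/mol, is higher than that for the methoxycarbonyloxy member, 5.4 kcal/mol.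

The two nitrogen atoms remain. The charge on N5 at the transition state of the ethoxycarbonyl member, 0.01 e, is more positive than that at the transition state of the methoxycarbonyloxy member, -0.04 e. On the other nitrogen, the charge on N8 at the transition state of the methoxycarbonyloxy member, 0.02 e, is more positive than that at the transition state of the ethoxycarbonyl member, -0.05 e.

Which charge goes with the barrier in this pair?

In this pair the lower barrier in electronic energy above the reactant at its lowest located minimum at ωB97M-V/def2-TZVP//B3LYP-D3(BJ)/def2-SVP in the gas phase goes with the more negative charge on N5 at the transition state.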